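Let us put the step on the board: `Br[C:8]([CH:5]=[CH2:9])=[CH2:7].N#Cc1cccc([CH:3]=[O:2])c1>>N#Cc1cccc([C@H:3]2[CH2:9][CH:5]=[C:8](Br)[CH2:7][O:2]2)c1`. On the left, the bromine sits on C8, the inner diene carbon, which carries the methylene end C7 and is bonded to C5. C5 in turn carries the methylene end C9. On the other partner, the aldehyde carbon C3 bears one hydrogen, the oxygen O2 and a benzene ring, and that ring has a cyano group meta to C3.

Two bonds must form: C9-C3 and C7-O2. On the right they close a ring of six atoms as drawn, with the bromine still on C8. C5-C8 rises to a double bond, C9-C5 and C8-C7 drop to single bonds, and C3-O2 drops to a single bond. The step drawn here, read from left to right, is a hetero-Diels-Alder reaction of a diene with a heterodienophile.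

We have the saddle point and the minima on both sides as optimised at B3LYP-D3(BJ)/def2-SVP, gas phase. At that saddle point the reacting atoms form a ring of six atoms, and the shape is exo. Every other level we look at is a single point on those geometries. How far does the barrier differ from one level to the next? How high is it at each level? And what is the reaction energy at each?

Here the level is B3LYP-D3(BJ)/def2-SVP in the gas phase, energies are told in electronic energy and a barrier is measured from the separated molecules, save where something else is named. We take the single points in turn, one functional after another. Keeping the functional and swapping the basis set, from B3LYP-D3(BJ)/def2-SVP to B3LYP-D3(BJ)/6-31G(d)//B3LYP-D3(BJ)/def2-SVP the barrier, counted from the separated molecules, falls by 1.4 kcal/mol; both barriers are in electronic energy in the gas phase. With a second functional on that basis set, from B3LYP-D3(BJ)/def2-SVP to M06-2X/6-31G(d)//B3LYP-D3(BJ)/def2-SVP the barrier, counted from the separated molecules, rises by 1.6 kcal/mol; both barriers are in electronic energy in the gas phase. With that second functional on another basis set, from B3LYP-D3(BJ)/def2-SVP to M06-2X/def2-TZVP//B3LYP-D3(BJ)/def2-SVP the barrier, counted from the separated molecules, rises by 5.0 kcal/mol; both barriers are in electronic energy in the gas phase. With a third functional on that basis set, from B3LYP-D3(BJ)/def2-SVP to ωB97M-V/def2-TZVP//B3LYP-D3(BJ)/def2-SVP the barrier, counted from the separated molecules, rises by 5.4 kcal/mol; both barriers are in electronic energy in the gas phase.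

Now the heights themselves, starting from the geometry's own level. The barrier in electronic energy above the separated molecules in the gas phase, always with the saddle point and the minima on both sides as optimised at B3LYP-D3(BJ)/def2-SVP, comes to 21.9 kcal/mol at B3LYP-D3(BJ)/def2-SVP, 20.5 kcal/mol at B3LYP-D3(BJ)/6-31G(d), 23.5 kcal/mol at M06-2X/6-31G(d), 26.9 kcal/mol at M06-2X/def2-TZVP and 27.3 kcal/mol at ωB97M-V/def2-TZVP.

That leaves the two sides of the step, in the same order of levels. For the step as drawn, the calculation has a reaction energy of -24.8 kcal/mol in electronic energy between the separate, relaxed molecules of the two sides at B3LYP-D3(BJ)/def2-SVP in the gas phase. The first single point brings a reaction energy of -24.9 kcal/mol in electronic energy between the separate, relaxed molecules of the two sides at B3LYP-D3(BJ)/6-31G(d)//B3LYP-D3(BJ)/def2-SVP in the gas phase. The next one brings a reaction energy of -31.6 kcal/mol in electronic energy between the separate, relaxed molecules of the two sides at M06-2X/6-31G(d)//B3LYP-D3(BJ)/def2-SVP in the gas phase. After it we write down a reaction energy of -26.7 kcal/mol in electronic energy between the separate, relaxed molecules of the two sides at M06-2X/def2-TZVP//B3LYP-D3(BJ)/def2-SVP in the gas phase. The last single point brings a reaction energy of -26.4 kcal/mol in electronic energy between the separate, relaxed molecules of the two sides at ωB97M-V/def2-TZVP//B3LYP-D3(BJ)/def2-SVP in the gas phase.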